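Let us begin with the groups at the reacting atoms, and for that you look at the step as drawn: `COc1cccc([C:1](=[O:4])[CH2:5][B:7](C)C)c1>>COc1cccc([C:1]([O:4][B:7](C)C)=[CH2:5])c1`. The step drawn here, read from left to right, is a 1,3-shift of boron from carbon to oxygen in an alpha-boryl ketone. What do you find on C1 in the reactant? It carries an aryl ring with a methoxy group meta to the point of attachment, a double bond to O4, and a single bond to C5. You are looking at an aryl ketone. And on C5? Two hydrogens and B7 complete that methylene carbon, which stands between the carbonyl carbon and boron. What else sits on B7? Two methyl groups, and with C5 that gives boron three partners as drawn. What stands on the right-hand side? A boron enolate with a terminal methylene: C5 keeps its two hydrogens and has C1 as its one heavy neighbour, while O4 links C1 to the dimethylboryl group. Which bonds are new and which are gone? B7-O4 forms and B7-C5 breaks. What happens between the three atoms of the old ketone unit? C5-C1 rises to a double bond, and C1-O4 drops to a single bond.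

Both levels are run on one set of geometries, from B3LYP-D3(BJ)/def2-SVP; the comparison is of electronic energies in the gas phase; reaction energies are differences between the reactant and the product, each at its lowest located minimum. From M06-2X/def2-TZVP to ωB97M-V/def2-TZVP this step's reaction energy goes from -17.7 kcal/mol to -15.1 kcal/mol; that is a shift of +2.6 kcal/mol. In this class, with 68 steps counted, the shift has a median of +2.8 kcal/mol, eight of ten from +2.5 kcal/mol to +3.6 kcal/mol; this step, one of those counted, lies inside that span. On a further step of the class, its reaction energy at M06-2X/def2-TZVP plus 2.8 kcal/mol stands for the one at ωB97M-V/def2-TZVP, with a margin of 0.8 kcal/mol (how far the span above reaches from its median); what the margin covers is the shift's spread among the counted steps, not the error of either level. For this step the rule yields -17.7 kcal/mol plus 2.8 kcal/mol, that is -14.9 kcal/mol; at ωB97M-V/def2-TZVP the calculation gives -15.1 kcal/mol, 0.2 kcal/mol away, inside the margin.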